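A: The bonds to make and break can be read off `C[C:9](CC1CCCC1)([CH3:4])[N+:3](=[O:8])[O-:2]>>C[C:9](CC1CCCC1)=[CH2:4].[N:3](=[O:8])[OH:2]`: H4-O2 forms, while H4-C4 and C9-N3 break. The step drawn here, read from left to right, is a five-centre loss of nitrous acid from a nitroalkane.

B: What sits on the reacting atoms?

A: C9 carries a methyl group, a cyclopentylmethyl group, C4 and N3. C4 is a methyl carbon bearing H4. N3 is the nitrogen of the nitro group, with O2 and O8 attached, and O2 is the oxygen that receives H4. On the product side, C4-C9 rises to a double bond.

B: Does H4 cross from C4 to O2 in the same event as the loss of N3 from C9, or does an intermediate lie between them?

A: The path has a single stage. The saddle point carries a single imaginary frequency of 1401i cm-1, and its geometry shows lengths of 1.27 Å for H4-O2 and 1.36 Å for H4-C4 and 2.30 Å for C9-N3 at the transition state. For comparison, the reactant has an H4-C4 distance of 1.10 Å at the reactant end of the path and a C9-N3 distance of 1.55 Å.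

B: Which of the three bonds moves in the imaginary mode?

A: H4-O2 makes up 49% of the stretching of the three forming and breaking bonds in the imaginary mode, H4-C4 makes up 51% of the stretching of the three forming and breaking bonds in the imaginary mode and C9-N3 makes up 0% of the stretching of the three forming and breaking bonds in the imaginary mode.

B: How far has each bond come at the saddle point, then?

A: The charges are IAO charges and the bond orders are of Wiberg's kind, in the IAO basis, at B3LYP-D3(BJ)/def2-SVP. Along the path H4-C4 and H4-O2 change together. H4-O2 stands at 53% of its change in bond order at the transition state, H4-C4 stands at 58% of its change in bond order and C9-N3 stands at 77% of its change in bond order. In absolute terms, the bond order of C9-N3 at the transition state, 0.19, is smaller than that of H4-C4, 0.43.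

B: Where does that place the saddle point between reactant and product?

A: The three forming and breaking bonds have made 63% of their change in bond order on average at the transition state, and the transition state is late. The calculation also reports a synchronicity of 0.88 at the transition state.

B: What about the bonds around the two oxygens and the new alkene?

A: N3 stays bonded to both O2 and O8 as drawn. The transition state has a bond order of 1.41 for C4-C9 at the transition state, a bond order of 1.32 for N3-O2 and a bond order of 1.69 for N3-O8.

B: Which way does charge go on N3 as it parts from C9, and on the hydrogen in transit?

A: For the nitrogen, the path starts with N3 with a charge of 0.54 e at the reactant end of the path and arrives at N3 with a charge of 0.26 e at the transition state. For the hydrogen, it starts with H4 with a charge of 0.14 e at the reactant end of the path and arrives at H4 with a charge of 0.28 e at the transition state.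

B: How high is the climb to this saddle point?

A: Here the level is PBE0-D3(BJ)/def2-TZVP//B3LYP-D3(BJ)/def2-SVP in the gas phase, energies are told in electronic energy and a barrier is measured from the reactant at its lowest located minimum, save where something else is named. The climb comes out as a barrier that comes to 43.2 kcal/mol above the reactant at its lowest located minimum, in electronic energy at PBE0-D3(BJ)/def2-TZVP//B3LYP-D3(BJ)/def2-SVP in the gas phase.

B: And where does the step end?

A: The calculation closes the step with a 27.3 kcal/mol reaction energy between the separate, relaxed molecules of the two sides, in electronic energy at PBE0-D3(BJ)/def2-TZVP//B3LYP-D3(BJ)/def2-SVP in the gas phase.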